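Student: How close can somebody come to the barrier and the geometry of this ring closure from the drawn structures alone?

The forecaster could see the two molecules, the product, the list of bonds that change, the level of theory and the medium. It could see no energy, no length and no bond order. To fix the names, partner A is `C=C[C:5]#[N+:2][O-:4]`, which bears N2, O4 and C5, and partner B is `C/[CH:8]=[CH:9]/C=O`, which bears C8 and C9. As drawn, the whole step is `C=C[C:5]#[N+:2][O-:4].C/[CH:8]=[CH:9]/C=O>>C=C[C:5]1=[N:2][O:4][C@@H:8](C)[C@@H:9]1C=O`. C5-C9 forms and O4-C8 forms, and the product contains a ring of five atoms made of C5, N2, O4, C8 and C9. The vinyl group stands on C5, the methyl group on C8 and the aldehyde group on C9.

From these groups the forecaster reasoned toward the two forming lengths. It thought that the aldehyde group would make C8 the electrophilic carbon of the alkene, and that C9 would carry the greater weight in the occupied orbital of the alkene. The forecaster argued that the vinyl group should bring the empty orbital of the dipole down, so that C5 and C9 would suit each other. The carbon-carbon contact was therefore expected to be the tighter of the two at the saddle point. The forecaster assumed that the methyl group on C8 would hamper the approach of O4, so the carbon-oxygen contact was expected to stay longer. For the barrier, the forecaster judged that the s-trans arrangement would cost the aldehyde group nothing worth counting and would also bring it no extra contact with the dipole, so that the value should stay near what it thought normal for such a dipole with a conjugated alkene. The forecaster pictured both new bonds as still distant from their final lengths and both molecules as only slightly bent, so the saddle point was expected to lie early.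

Now to the calculation, beginning with the geometry. The optimised saddle point, where the reacting atoms form a ring of five, has C5-C9 measuring 2.22 Å at the transition state. On this length, the forecast of 2.20 Å for C5-C9 is 0.02 Å shorter than the calculated value and counts as a hit. Across the ring, the same structure shows O4-C8 measuring 2.21 Å. The forecast of 2.45 Å for O4-C8 is 0.24 Å longer than the calculated value.

The next question is how high the saddle point lies. Before any energy is named, a convention: the level is ωB97M-V/def2-TZVP//B3LYP-D3(BJ)/def2-SVP in the gas phase and the energies are given in enthalpy, unless something else is named; a barrier is counted from the complex of the two partners. The climb comes out as a 16.2 kcal/mol barrier in enthalpy above the complex of the two partners at ωB97M-V/def2-TZVP//B3LYP-D3(BJ)/def2-SVP in the gas phase. Set against that, the blind forecast of 14.0 kcal/mol for the barrier in enthalpy above the complex of the two partners at ωB97M-V/def2-TZVP//B3LYP-D3(BJ)/def2-SVP in the gas phase lies 2.2 kcal/mol under the calculated value.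

What remains is where on the path the saddle point sits. A word on the terms: by bond order is meant the Wiberg bond order in the IAO basis, by charge the IAO charge, at B3LYP-D3(BJ)/def2-SVP. In the computed structure, on average the two forming bonds stand at 29% of their change in bond order at the transition state. As to the position, the blind forecast that the transition state would be early holds: this is an early transition state.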